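Start with the ring of five reacting atoms at the saddle point, the ring in which the bonds of this step change: `Cl[C:7]#[N+:3][O-:8].CN(C)C(=O)[C:4]#[N:2]>>CN(C)C(=O)[c:4]1[o:8][n:3][c:7](Cl)[n:2]1`. The step drawn here, read from left to right, is a 1,3-dipolar cycloaddition of a nitrile oxide to a nitrile.

Which atoms does each molecule bring to that ring? The nitrile oxide brings three of the five, as the chain C7, N3, O8. C7 is joined to N3 by a triple bond and also carries a chlorine atom. N3 stands in the middle of the chain and bears a formal positive charge. O8 is the end of the chain and bears a formal negative charge. The nitrile brings the other two atoms, C4 and N2, joined by a triple bond. N2 is a terminal atom and carries nothing further. C4 carries the dimethylamide group through that group's carbonyl carbon, and the amide nitrogen bears the two methyl groups.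

What has to happen for a ring to close? Each end of the three-atom chain needs a new bond to the nitrile, and the labels tell you which end goes where. C7-N2 forms, joining the chlorine-bearing carbon to the nitrile nitrogen. O8-C4 forms, joining the oxygen to the nitrile carbon. And the two triple bonds? C7-N3 drops to a double bond, and N2-C4 drops to a double bond. N3-O8 is drawn as a single bond on both sides.

What is new in the product? It holds a five-membered ring of O8, N3, C7, N2 and C4, and the formal charges of the nitrile oxide are gone from N3 and O8. In that ring C7 bears the chlorine atom between N3 and N2, and C4 bears the dimethylamide group between O8 and N2.

B3LYP-D3(BJ)/def2-SVP for energies, geometries and harmonic frequencies alike, ideal gases at 298.15 K and 1 atm each; in this class two molecules meet at the saddle point, and barriers count from the separated molecules. The Gibbs free energy of activation is the electronic barrier plus the changes in zero-point energy and thermal enthalpy, plus the entropy term, which is minus the temperature times the change in entropy. This reaction's barrier: 5.1 kcal/mol in electronic energy, 19.1 kcal/mol in free energy; the correction is +14.0 kcal/mol. The entropy term alone comes to +14.2 kcal/mol: at the saddle point two molecules move as one unit, and free motion has turned into vibration. Over 56 counted reactions of the class: a median of +12.7 kcal/mol, +11.7 kcal/mol to +13.6 kcal/mol for four in five; here it lies over that range. Among these reactions a correction of +12.7 kcal/mol brought the electronic barrier to the one in free energy, within a margin of 1.0 kcal/mol, in at least four cases in five. Here: 5.1 kcal/mol plus 12.7 kcal/mol makes 17.8 kcal/mol, against 19.1 kcal/mol computed: 1.3 kcal/mol apart, outside the margin.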